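`CS(=O)(=O)[C:4]([CH:2]=[CH2:8])=[CH2:1].CCC[CH:5]=[O:6]`

What happens to the barrier and to the transition state when the group on C4 is changed from bromo to methylsulfonyl?

The one change is the group on C4: a bromine in the bromo member, a methylsulfonyl group in the methylsulfonyl member, and nothing else differs. Let us draw the methylsulfonyl member: `CS(=O)(=O)[C:4]([CH:2]=[CH2:8])=[CH2:1].CCC[CH:5]=[O:6]>>CCC[C@H:5]1[CH2:8][CH:2]=[C:4](S(C)(=O)=O)[CH2:1][O:6]1`. For the bromo member, the diene `C=CC(=C)Br` takes the place of `C=CC(=C)S(C)(=O)=O`, and the aldehyde `CCCC=O` is the partner in both.

Now read the labels. Two bonds form in this step: C8-C5 and C1-O6. The product has a ring of six atoms, C1, C4, C2, C8, C5 and O6, and C2-C4 is its double bond. C4 itself gets no new bond, and the group stays on it throughout. C4 is joined directly to C1, the atom that bonds to O6, while C8 lies two bonds from C4, through C2. So the group sits on an atom that forms no new bond, right next to one that does.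

Two questions arise from the drawing. Does the change at C4 touch the barrier at all? And does it reach the new bond at C1, the new bond at the other end of the diene, or both?

For the energies, unless the sentence names something else, read every energy as electronic energy at ωB97M-V/def2-TZVP on geometries from B3LYP-D3(BJ)/def2-SVP in the gas phase and every barrier as measured from the separated molecules. In the calculation, from the bromo member to the methylsulfonyl member the barrier in electronic energy above the separated molecules at ωB97M-V/def2-TZVP//B3LYP-D3(BJ)/def2-SVP in the gas phase goes down by 4.5 kcal/mol, from 27.5 kcal/mol to 23.0 kcal/mol.

Now look at each transition state in turn. For what comes next, by bond order is meant the Wiberg bond order in the IAO basis, by charge the IAO charge, at B3LYP-D3(BJ)/def2-SVP. The transition state is central in both members.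

Start with C1-O6, the new bond on the atom beside the group. C1-O6 at the transition state of the bromo member, 2.00 Å, is longer than that bond at the transition state of the methylsulfonyl member, 1.96 Å. Then comes C8-C5, at the other end of the diene: C8-C5 at the transition state of the methylsulfonyl member, 2.13 Å, is longer than that bond at the transition state of the bromo member, 2.06 Å.

What charge sits on C1 in each member? The charge on C1 at the transition state of the methylsulfonyl member, -0.10 e, is more positive than that at the transition state of the bromo member, -0.14 e. At the other reacting atoms, the two members are about the same in the charge on C8, the charge on C5 and the charge on O6, all at the transition state.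

Where does the step end? Each member closes to its ring, the methylsulfonyl member to `CCC[C@H]1CC=C(S(C)(=O)=O)CO1` and the bromo member to `CCC[C@@H]1CC=C(Br)CO1`. For the energy of the whole step, the reaction energy in electronic energy between the separate, relaxed molecules of the two sides at ωB97M-V/def2-TZVP//B3LYP-D3(BJ)/def2-SVP in the gas phase for the methylsulfonyl member, -30.3 kcal/mol, is lower than that for the bromo member, -28.2 kcal/mol.

The calculation also has a second pair of barriers: the barrier in electronic energy above the separated molecules at B3LYP-D3(BJ)/def2-SVP in the gas phase for the methylsulfonyl member, 18.4 kcal/mol, is lower than that for the bromo member, 22.4 kcal/mol.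

And the C8-C5 distance at the transition state: does it go along with the barrier?

In this pair the lower barrier in electronic energy above the separated molecules at ωB97M-V/def2-TZVP//B3LYP-D3(BJ)/def2-SVP in the gas phase goes with the longer C8-C5 distance at the transition state.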